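Two reactions to keep straight: `C[Si](C)(C)[C@H:7]1[CH:6]=[CH:4][O:3]1>>C[Si](C)(C)/[CH:7]=[CH:6]/[CH:4]=[O:3]` and `Fc1cccc([C@@H:7]2[CH:6]=[CH:4][O:3]2)c1>>Fc1cccc(/[CH:7]=[CH:6]/[CH:4]=[O:3])c1`. Taken from left to right as drawn, each of the two reactions is a four-electron ring opening of a 2H-oxete.

The single change between the two structures is the group on C7: a trimethylsilyl group in the trimethylsilyl member, a 3-fluorophenyl group in the 3-fluorophenyl member. Left-hand side of each reaction: a four-membered ring made of O3, C4, C6 and C7, with the varied group on C7. Right-hand side: an open chain in the order C7, C6, C4, O3, with O3 as a carbonyl oxygen at one end and no ring left. The bond changes are identical in both members, so I only need them once. O3-C7 breaks. C6-C7 rises to a double bond. O3-C4 rises to a double bond. C4-C6 drops to a single bond. Note for later: the varied group stays on C7 on both sides, so it sits directly on an atom whose bonds change. C7 is a ring atom on the left and the chain end on the right. In the trimethylsilyl member, silicon is the atom bonded to C7, and it carries three methyl groups. In the 3-fluorophenyl member, a carbon of the benzene ring is bonded to C7. The fluorine sits further off, on the ring carbon meta to that attachment.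

The structures of reactants and products were optimised once, at B3LYP-D3(BJ)/def2-SVP, and both levels use them; neither the kind of energy nor the medium changes: each number is an electronic reaction energy in the gas phase; which member has the lower, that is the more negative, reaction energy is said only for differences above 1.0 kcal/mol; either member's reaction energy is a difference between the reactant and the product, each at its lowest located minimum: right-hand side less left-hand side.

At B3LYP/def2-SVP, -31.1 kcal/mol is computed as the reaction energy of the trimethylsilyl member, -34.1 kcal/mol as that of the 3-fluorophenyl member, so that the 3-fluorophenyl member lies 3.0 kcal/mol lower.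

The reaction energies at B3LYP-D3(BJ)/def2-SVP are -30.5 kcal/mol (the trimethylsilyl member) and -33.8 kcal/mol (the 3-fluorophenyl member); the difference comes to 3.3 kcal/mol, and the lower value belongs to the 3-fluorophenyl member.

The 3-fluorophenyl member's reaction energy less the trimethylsilyl member's equals the energy of an exchange on paper, in which the 3-fluorophenyl member's reaction runs forwards and the trimethylsilyl member's backwards.

The shifts from B3LYP/def2-SVP to B3LYP-D3(BJ)/def2-SVP are +0.6 kcal/mol (the trimethylsilyl member) and +0.3 kcal/mol (the 3-fluorophenyl member); the difference was -3.0 kcal/mol and becomes -3.3 kcal/mol: a change of 0.3 kcal/mol.

In this class, where 367 pairs of 263 reactions are counted, 0.3 kcal/mol is the median size of a difference's change, 0.6 kcal/mol that of a reaction energy's shift; in eight pairs out of ten the change is 0.6 kcal/mol or less; ranking is possible at B3LYP/def2-SVP for 309 pairs: at B3LYP-D3(BJ)/def2-SVP the ranking comes out the same in 296, opposite in none, too close to call in 13; the pairs counted for the class include this pair.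

For a pair of the class that was not counted, estimate the difference at B3LYP-D3(BJ)/def2-SVP by the one at B3LYP/def2-SVP; eight times out of ten the two lie within 0.6 kcal/mol; of the 309 ranked pairs the ranking survives in 296; one reaction energy alone shifts by 0.6 kcal/mol in the median, at least double the 0.3 kcal/mol of a difference; what is measured is the change of level, not the error of either level.

This pair: a change of 0.3 kcal/mol in the difference, within the 0.6 kcal/mol that covers eight pairs in ten; and the 3-fluorophenyl member keeps the lower reaction energy from B3LYP/def2-SVP to B3LYP-D3(BJ)/def2-SVP.

How often such an estimate holds was counted on some computed cases of the class; for further cases it may hold less often.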